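On seeing `C[N:7](C)[C:1](=O)O` and `N=[C:9]=[O:8]` side by side, the forecaster thought of a four-membered ring of reacting atoms. The drawn structures say what has to change. In the reactants N7 is bonded to C1, and C9 is doubly bonded to O8. In the product `[H]/N=[C:9](\[O:8][C:1](=O)O)[N:7](C)C` N7 sits on C9 and O8 sits on C1. So N7-C9 forms, C1-O8 forms and N7-C1 breaks, and the labelled reaction is `C[N:7](C)[C:1](=O)O.N=[C:9]=[O:8]>>[H]/N=[C:9](\[O:8][C:1](=O)O)[N:7](C)C`.

How high should the barrier be? The forecaster reasoned that the lone pair on N7 is shared with the neighbouring carbonyl group and would make a poor nucleophile. It reasoned that C1 carries two oxygen atoms and would be a weak electrophile. The forecaster argued that the small ring, the bending of the isocyanic acid and the lack of any proton shuttle would each add to the cost. From these points it expected a costly climb.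

What should the two new bonds look like at the saddle point? The forecaster judged attack of N7 on C9 to be the easier event and expected N7-C9 to be close to a single bond there. It thought that handing the carboxyl group from N7 to O8 would be the harder event, so that C1-O8 should remain long.

Where should the saddle point lie between the two sides? The forecaster expected the product to stand above the reactants in energy. It reasoned that this, with N7-C9 almost made, should place the transition state late.

The RGD1 data set gives the saddle point and the energies: electronic energies at B3LYP-D3/TZVP in the gas phase, each side as the set optimised it, each molecule on its own. Ours, on the set's geometries, are the bond orders (Wiberg, IAO basis) and the IAO charges, at B3LYP-D3(BJ)/def2-SVP. The set assigned the saddle point to this reaction with a trained classifier, and it reports no path followed from it at a DFT level.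

What does the nitrogen-carbon contact look like? The optimised saddle point has N7-C9 at 1.50 Å at the transition state, and the same bond appears as N7-C9 with a bond order of 0.84. The forecast of 1.55 Å for N7-C9 came out 0.05 Å too long, which counts as a hit.

What about the oxygen end of the ring? Here the geometry shows C1-O8 at 1.73 Å, beside N7-C1 at 1.68 Å for the bond that breaks. For the oxygen-carbon distance: the forecast of 1.90 Å for C1-O8 came out 0.17 Å too long. In bond orders, the bond order of C1-O8 at the transition state, 0.48, is smaller than that of N7-C9, 0.84. The bond that breaks shows up as N7-C1 with a bond order of 0.63 at the transition state, and the former double bond of the isocyanic acid as C9-O8 with a bond order of 1.23.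

How far has each bond come? Counted as shares, N7-C9 stands at 73% of its change in bond order, and C1-O8 stands at 46% of its change in bond order. For the third bond, N7-C1 stands at 48% of its change in bond order. Set against each other, N7-C9 is further along than N7-C1 at the transition state, and N7-C1 and C1-O8 are about equally far along at the transition state. Over the whole ring, the three forming and breaking bonds have made 56% of their change in bond order on average at the transition state, which goes with a synchronicity of 0.85 at the transition state. On the place of the saddle point between the two sides, the blind forecast that the transition state would be late does not hold: the saddle point is central.

What are the energies? Between reactants and product the data set has a reaction energy that comes to 15.1 kcal/mol. The way back meets a reverse barrier of 22.5 kcal/mol above the product. In the forward direction the calculation finds a barrier above the separate reactants that comes to 37.6 kcal/mol. The blind forecast of 47.0 kcal/mol for the barrier came out 9.4 kcal/mol too high.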